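`C1C[C:4](=[O+:8][BH3-:5])C1`

The bonds to account for are H5-C4, new on the right, and B5-H5, gone on the right, in `C1C[C:4](=[O+:8][BH3-:5])C1>>C1C[CH:4]([O:8][BH2:5])C1`. As drawn, from left to right, this step is a hydride shift from boron to carbon in the Lewis adduct of a borane and a carbonyl compound.

Notes to self on the drawing. On the left stands one molecule, the adduct of cyclobutanone and borane. Its ring holds four carbons, three of them methylene groups. C4 is the fourth, with a double bond to O8. O8 carries the formal plus charge and links C4 to B5, which carries the formal minus charge and three hydrogens, H5 among them. On the right stands one neutral molecule, cyclobutoxyborane. H5 passes from B5 to C4, and C4-O8 drops to a single bond. Neither B5 nor O8 carries a formal charge there. B5 has two hydrogens and O8 as its partners, and C4 has the former H5, O8 and two ring carbons.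

The energies are electronic, in the gas phase; each reaction energy is taken between the reactant and the product, each at its lowest located minimum; one set of geometries, optimised at B3LYP-D3(BJ)/def2-SVP, serves both levels. This step's reaction energy reads -33.4 kcal/mol at B3LYP-D3(BJ)/def2-SVP and -32.1 kcal/mol at B3LYP-D3(BJ)/def2-TZVP; that is a shift of +1.3 kcal/mol. Within the class, over 253 counted steps, the median shift is +1.1 kcal/mol and eight of ten fall between +0.3 kcal/mol and +1.5 kcal/mol; this step, one of those counted, lies inside that span. With a further step of this class in hand, the class's rule gives its reaction energy at B3LYP-D3(BJ)/def2-TZVP as the one at B3LYP-D3(BJ)/def2-SVP plus 1.1 kcal/mol, give or take 0.8 kcal/mol, as far as that span reaches from the median; what the margin covers is the shift's spread among the counted steps, not the error of either level. Worked on this step, -33.4 kcal/mol plus 1.1 kcal/mol makes -32.3 kcal/mol; at B3LYP-D3(BJ)/def2-TZVP the calculation gives -32.1 kcal/mol; the difference, 0.2 kcal/mol, is inside the margin.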